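The forecaster saw only the drawn structures, the bonds that change, and the level and medium asked about; it saw no energy, no distance and no bond order. The reactant `[H]/[N:6]=[C:1](\C#C)[CH:3](C)[C:9](=O)[NH2:8]` carries an imine nitrogen N6 on C1 and a primary amide on C3, and it goes over into the two products `C#C/[C:1]([NH2:6])=[CH:3]\C` and `O=[C:9]=[NH:8]`. Read off the drawing, N6-H8 forms, N8-H8 breaks and C3-C9 breaks. The atoms N6, C1, C3, C9, N8 and H8 make up a ring of six at the transition state.

The forecaster reasoned that the hydrogen transfer would be the easy part of the step, since it thought the imine nitrogen a good acceptor and the amide hydrogen comparatively acidic. It reasoned that the methyl group on C3 and the alkynyl group on C1 should help the growing double bond. It expected the cost to lie in the cleavage of a strong carbon-carbon single bond within a cyclic array, and its guessed barrier was of the kind that would call for heating. For the geometry, the forecaster pictured a carbon-carbon bond stretched beyond its resting value but not yet severed. It expected the hydrogen to sit between the two nitrogens, with its old bond to N8 elongated and its new bond to N6 still long. The forecaster concluded that the transition state would be central.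

The geometry comes before the energy. The carbon-carbon bond starts with C3-C9 measuring 1.56 Å at the reactant end of the path, and the calculation gives C3-C9 measuring 1.95 Å at the transition state. On this distance, the forecast of 2.10 Å for C3-C9 is 0.15 Å longer than the calculated value and counts as a hit. The amide bond to hydrogen starts with N8-H8 measuring 1.02 Å at the reactant end of the path, and the calculation places the saddle point at N8-H8 measuring 1.76 Å at the transition state. On this distance, the forecast of 1.25 Å for N8-H8 is 0.51 Å shorter than the calculated value. For the two bonds of the migrating hydrogen, N6-H8 at the transition state, 1.06 Å, is shorter than N8-H8, 1.76 Å. The new bond to N6, which the forecaster pictured as still long, comes out shorter than forecast.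

How far has each bond come? For what follows, the charges are IAO charges and the bond orders are of Wiberg's kind, in the IAO basis, at B3LYP-D3(BJ)/def2-SVP. By this count, N8-H8 stands at 85% of its change in bond order at the transition state, and N6-H8 stands at 83% of its change in bond order. For the carbon-carbon bond, C3-C9 stands at 50% of its change in bond order. Over the set, the three forming and breaking bonds have made 73% of their change in bond order on average. On the position of the saddle point along the path, the blind forecast that the transition state would be central does not hold: this is a late transition state.

How high is the barrier? For the energies, the level is ωB97M-V/def2-TZVP//B3LYP-D3(BJ)/def2-SVP in the gas phase and the energies are given in electronic energy, unless something else is named; a barrier is counted from the minimum at the reactant end of the path. The calculation gives a reaction energy of 16.1 kcal/mol in electronic energy between the minima at the two ends of the path at ωB97M-V/def2-TZVP//B3LYP-D3(BJ)/def2-SVP in the gas phase. The climb to the saddle point is a barrier in electronic energy above the minimum at the reactant end of the path at ωB97M-V/def2-TZVP//B3LYP-D3(BJ)/def2-SVP in the gas phase that comes to 36.3 kcal/mol. On the barrier, the blind forecast of 40.0 kcal/mol for the barrier in electronic energy above the minimum at the reactant end of the path at ωB97M-V/def2-TZVP//B3LYP-D3(BJ)/def2-SVP in the gas phase lies 3.7 kcal/mol over the calculated value.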